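The forecaster could see the structures and the bonds that change, and it could see no number from the calculation. We put the step on the board as it saw it: `FC(F)(F)[CH2:1]/[C:9](c1ccccc1)=[CH:4]\[CH:5]=[CH:10]/[CH:3]=[CH2:11]>>FC(F)(F)/[CH:1]=[C:9](c1ccccc1)/[CH:4]=[CH:5]\[CH:10]=[CH:3]/[CH3:11]`. The step drawn here, read from left to right, is a [1,7]-sigmatropic hydrogen shift.

Let us read the chain off the labels, slowly. C1 carries H1, the trifluoromethyl group and the link to C9. C9 carries the phenyl ring. From C9 the chain runs through C4, C5, C10 and C3 to the methylene end C11. H1-C1 breaks and H1-C11 forms. C1-C9, C4-C5 and C10-C3 each rise to a double bond, and C9-C4, C5-C10 and C3-C11 each drop to a single bond.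

The forecaster pictured the triene twisting into a helix with H1 bridging over the pi cloud. The forecaster thought the trifluoromethyl group should weaken the hold of C1 on H1. It thought the phenyl ring on C9 should help carry partial charge or radical character at the transition state, which is probably mistaken, since along the chain such character would fall mainly on C1, C4, C10 and C11, and not on C9. The forecaster argued that a concerted pericyclic passage through that helix should give the barrier its height. It reasoned that both carbon-hydrogen distances should lie in the range of a bridging hydrogen. The forecaster judged that the breaking bond to C1 would be shorter than the forming bond to C11. The forecaster concluded that the transition state would be central.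

Now we leave the structures and turn to the calculation. Before any energy goes on the board, we agree on the footing: what follows is enthalpy at M06-2X/def2-TZVP on geometries from B3LYP-D3(BJ)/def2-SVP in the gas phase wherever nothing else is named, with each barrier counted from the reactant at its lowest located minimum. The climb comes out as a barrier in enthalpy above the reactant at its lowest located minimum at M06-2X/def2-TZVP//B3LYP-D3(BJ)/def2-SVP in the gas phase that comes to 27.2 kcal/mol. The blind forecast of 22.5 kcal/mol for the barrier in enthalpy above the reactant at its lowest located minimum at M06-2X/def2-TZVP//B3LYP-D3(BJ)/def2-SVP in the gas phase lies 4.7 kcal/mol under the calculated value. For the two sides of the step, we write down a reaction energy of 5.1 kcal/mol in enthalpy between the separate, relaxed molecules of the two sides at M06-2X/def2-TZVP//B3LYP-D3(BJ)/def2-SVP in the gas phase.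

Let us look at the saddle point itself, which carries a single imaginary frequency of 1458i cm-1. H1-C1 makes up 51% of the stretching of the two forming and breaking bonds in the imaginary mode, and H1-C11 makes up 49% of the stretching of the two forming and breaking bonds in the imaginary mode.

We take the lengths one at a time, beginning on the side of C1, with H1-C1 measuring 1.10 Å at the reactant end of the path. Moving to the saddle point, we have H1-C1 measuring 1.38 Å at the transition state. The forecast of 1.42 Å for H1-C1 is 0.04 Å longer than the calculated value and counts as a hit. On the receiving side, the optimised structure has H1-C11 measuring 1.36 Å. The forecast of 1.50 Å for H1-C11 is 0.14 Å longer than the calculated value. The path ends with H1-C11 measuring 1.10 Å at the product end of the path.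

Next come the bond orders, on this footing: the charges are IAO charges and the bond orders are of Wiberg's kind, in the IAO basis, at B3LYP-D3(BJ)/def2-SVP. Along the chain we write C1-C9 with a bond order of 1.30 at the transition state, C4-C5 with a bond order of 1.43 and C10-C3 with a bond order of 1.45. Beside them go C9-C4 with a bond order of 1.41, C5-C10 with a bond order of 1.41 and C3-C11 with a bond order of 1.36. Now the two bonds to the migrating hydrogen. H1-C1 has covered 53% of the way to its product bond order, and H1-C11 has covered 50% of the way to its product bond order. On average the two forming and breaking bonds stand at 51% of their change in bond order. The calculation also yields a synchronicity of 0.97 at the transition state. On the overall look of the transition state: the blind forecast that the transition state would be central holds: the transition state is central.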